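What changes, atom by atom, when nitrous oxide meets this alkene with its phenoxy group?

Start with the groups on the reacting atoms, which you can read straight off the drawing: `[N-:2]=[N+:5]=[O:8].C[C:7](C)=[CH:1]Oc1ccccc1>>C[C:7]1(C)[O:8][N:5]=[N:2][C@@H:1]1Oc1ccccc1`. As drawn, from left to right, this step is a 1,3-dipolar cycloaddition of nitrous oxide to an alkene. On the alkene, C7 carries two methyl groups, C1 carries one hydrogen and the oxygen of a phenoxy group, and a double bond joins the two carbons. Nitrous oxide is a chain of three atoms, N2, N5 and O8, drawn with a double bond on each side of N5, a positive formal charge on N5 and a negative one on N2. The product, `C[C:7]1(C)[O:8][N:5]=[N:2][C@@H:1]1Oc1ccccc1`, is one neutral molecule with a ring of five atoms, running C7, O8, N5, N2, C1 and back to C7, with a double bond between N5 and N2. Two bonds are new on this side: O8-C7 forms at the carbon with the two methyl groups, and N2-C1 forms at the carbon with the phenoxy group. No drawn bond is gone outright. O8-N5 drops to a single bond, and C7-C1 drops to a single bond. C1 is drawn as a stereocentre in the product, bearing hydrogen, the phenoxy oxygen, N2 and C7.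

A reaction energy is the difference between the separate, relaxed molecules of the two sides; the geometries come from B3LYP-D3(BJ)/def2-SVP and stay the same at both levels; the comparison is of electronic energies in the gas phase. The reaction energy of this step is -10.6 kcal/mol at M06-2X/def2-TZVP, -13.6 kcal/mol at ωB97M-V/def2-TZVP; the shift is -3.0 kcal/mol. For this class (152 counted steps), shifts run from -3.0 kcal/mol to -1.8 kcal/mol in eight cases of ten, with a median of -2.5 kcal/mol; this step, one of those counted, lies at the lower end of that span. As to a further step of the class, its reaction energy at M06-2X/def2-TZVP less 2.5 kcal/mol stands for the one at ωB97M-V/def2-TZVP, usually to within 0.7 kcal/mol, as far as that span reaches from the median; the margin is on the shift between the two levels alone, not on how accurate either level is. Worked on this step, -10.6 kcal/mol less 2.5 kcal/mol makes -13.1 kcal/mol, where ωB97M-V/def2-TZVP gives -13.6 kcal/mol, 0.5 kcal/mol away, inside the margin.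

How often such an estimate holds was counted on some computed cases of the class; for further cases it may hold less often.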